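In `C[N+:3]([B-:6](F)(F)[CH2:2][C:7](c1cccc(F)c1)=[CH2:8])=[CH2:4]>>C[N:3]([B:6](F)F)[CH2:4][CH2:8][C:7](c1cccc(F)c1)=[CH2:2]`, the bond C8-C4 has to be made and the bond C2-B6 has to be broken. As drawn, from left to right, this step is a transfer of the allyl group from boron to the imine carbon within the adduct of an allylborane with an imine, over a ring of six, giving an aminoborane.

I read the drawing the way I read any scheme, atom by atom. On the left, B6 carries two fluorines and holds the carbon chain through C2, and it bears a negative formal charge next to the positive charge on N3. C7 carries the fluorophenyl ring and the methylene end C8, while C4 is the methylene end on N3. On the right, both formal charges are gone, and B6 still has its two fluorines and N3. C7-C2 rises to a double bond, C8-C7 drops to a single bond and N3-C4 drops to a single bond.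

What does the climb from the reactant cost, how much energy lies between the two ends of the step, and how far do those numbers differ from one level to another?

The saddle point and the minima on both sides were optimised at B3LYP-D3(BJ)/def2-SVP in gas phase. At the saddle point the reacting atoms form a ring of six, and that ring is a chair. Every other level named below is a single point on those structures.

Unless something else is named, an energy here is an electronic energy at B3LYP-D3(BJ)/def2-SVP in the gas phase and a barrier is counted from the reactant at its lowest located minimum. At the level of the geometry, the calculation gives a barrier of 4.1 kcal/mol at B3LYP-D3(BJ)/def2-SVP in the gas phase, in electronic energy, above the reactant at its lowest located minimum. The two ends of the step are separated by a reaction energy of -24.3 kcal/mol at B3LYP-D3(BJ)/def2-SVP in the gas phase, in electronic energy, between the reactant and the product, each at its lowest located minimum.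

Start by keeping the basis set of the geometry and changing the functional, which brings a barrier of 3.8 kcal/mol at B3LYP/def2-SVP//B3LYP-D3(BJ)/def2-SVP in the gas phase, in electronic energy, above the reactant at its lowest located minimum. The step as a whole comes to a reaction energy of -24.0 kcal/mol at B3LYP/def2-SVP//B3LYP-D3(BJ)/def2-SVP in the gas phase, in electronic energy, between the reactant and the product, each at its lowest located minimum. From B3LYP-D3(BJ)/def2-SVP to B3LYP/def2-SVP//B3LYP-D3(BJ)/def2-SVP the barrier, counted from the reactant at its lowest located minimum, moves by 0.3 kcal/mol: the two values count as about the same; both barriers are in electronic energy in the gas phase.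

Now keep the functional of the geometry and change the basis set. This single point delivers a barrier of 3.3 kcal/mol at B3LYP-D3(BJ)/6-31G(d)//B3LYP-D3(BJ)/def2-SVP in the gas phase, in electronic energy, above the reactant at its lowest located minimum. For the whole step it delivers a reaction energy of -24.6 kcal/mol at B3LYP-D3(BJ)/6-31G(d)//B3LYP-D3(BJ)/def2-SVP in the gas phase, in electronic energy, between the reactant and the product, each at its lowest located minimum. From B3LYP-D3(BJ)/def2-SVP to B3LYP-D3(BJ)/6-31G(d)//B3LYP-D3(BJ)/def2-SVP the barrier, counted from the reactant at its lowest located minimum, moves by 0.8 kcal/mol: the two values count as about the same; both barriers are in electronic energy in the gas phase.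

The last two levels change functional and basis set at once, and they share one basis set. The first of them yields a barrier of 7.8 kcal/mol at M06-2X/6-311+G(d,p)//B3LYP-D3(BJ)/def2-SVP in the gas phase, in electronic energy, above the reactant at its lowest located minimum. Its figure for the whole step is a reaction energy of -23.0 kcal/mol at M06-2X/6-311+G(d,p)//B3LYP-D3(BJ)/def2-SVP in the gas phase, in electronic energy, between the reactant and the product, each at its lowest located minimum. From B3LYP-D3(BJ)/def2-SVP to M06-2X/6-311+G(d,p)//B3LYP-D3(BJ)/def2-SVP the barrier, counted from the reactant at its lowest located minimum, rises by 3.7 kcal/mol; both barriers are in electronic energy in the gas phase.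

The second puts the saddle point at a barrier of 8.0 kcal/mol at ωB97X-D/6-311+G(d,p)//B3LYP-D3(BJ)/def2-SVP in the gas phase, in electronic energy, above the reactant at its lowest located minimum. For the step from end to end it has a reaction energy of -24.3 kcal/mol at ωB97X-D/6-311+G(d,p)//B3LYP-D3(BJ)/def2-SVP in the gas phase, in electronic energy, between the reactant and the product, each at its lowest located minimum. From B3LYP-D3(BJ)/def2-SVP to ωB97X-D/6-311+G(d,p)//B3LYP-D3(BJ)/def2-SVP the barrier, counted from the reactant at its lowest located minimum, rises by 3.9 kcal/mol; both barriers are in electronic energy in the gas phase.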